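The case under discussion is the step `C[C:4]#[N+:9][O-:7].FC(F)(F)[N:6]=[CH2:2]>>C[C:4]1=[N:9][O:7][CH2:2][N:6]1C(F)(F)F`. As drawn, from left to right, this step is a 1,3-dipolar cycloaddition of a nitrile oxide to an imine.

In the nitrile oxide `C[C:4]#[N+:9][O-:7]`, a methyl group sits on C4, which is triply bonded to N9; N9 carries a formal positive charge and is joined to O7, which carries a formal negative charge and has no further neighbour. In the imine `[CH2:2]=[N:6]C(F)(F)F`, the trifluoromethyl group sits on N6, and N6 is doubly bonded to C2, a methylene end with two hydrogens. The reacting atoms are the two ends of each reactant: C4 and O7 in the nitrile oxide, N6 and C2 in the imine. The product `C[C:4]1=[N:9][O:7][CH2:2][N:6]1C(F)(F)F` is one neutral molecule containing a ring of five atoms, in the sequence C4, N9, O7, C2, N6. Two bonds are new: C4-N6 forms between the nitrile oxide carbon and the imine nitrogen, and O7-C2 forms between the oxygen and the methylene carbon. No pair of atoms bonded on the reactant side is parted on the product side. C4-N9 is a double bond in the product, and N6-C2 drops to a single bond. N6 has three neighbours in the product: C4, C2 and the carbon of the trifluoromethyl group.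

Each reaction energy is taken between the separate, relaxed molecules of the two sides; all energies are electronic energies in the gas phase; one set of geometries, optimised at B3LYP-D3(BJ)/def2-SVP, serves both levels. From B3LYP/def2-SVP to B3LYP-D3(BJ)/def2-SVP this step's reaction energy goes from -35.4 kcal/mol to -40.9 kcal/mol; the shift is -5.5 kcal/mol. Within the class, over 74 counted steps, the median shift is -7.3 kcal/mol and eight of ten fall between -8.3 kcal/mol and -5.7 kcal/mol; among those counted, this step lies over that span. With a further step of this class in hand, the estimate of the reaction energy at B3LYP-D3(BJ)/def2-SVP is the value at B3LYP/def2-SVP less 7.3 kcal/mol, allowing 1.6 kcal/mol, as far as that span reaches from the median; the margin tells how well the one level can stand in for the other in this class, not how accurate either is. On this step: -35.4 kcal/mol less 7.3 kcal/mol gives -42.7 kcal/mol, where B3LYP-D3(BJ)/def2-SVP gives -40.9 kcal/mol, 1.8 kcal/mol away, outside the margin.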